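How does the step `COC(=O)C[C@:4]1(C)[CH2:2][C:8](=O)[N:1]1C>>COC(=O)C[C:4](C)=[CH2:2].C[N:1]=[C:8]=O` run, and how high is its barrier?

The reactant holds a four-membered ring. Its atoms are N1, C8, C2 and C4. C4 carries a methyl group and a methylene arm that ends in the methyl ester, N1 carries a methyl group, C8 is the carbonyl carbon, and C2 is a methylene between C8 and C4. The step drawn here, read from left to right, is a [2+2] cycloreversion of a beta-lactam to an alkene and an isocyanate. Two ring bonds must break, C2-C8 and C4-N1. C2-C4 rises to a double bond in the alkene, and N1-C8 rises to a double bond in the isocyanate.

Does an intermediate lie between the two sides, and which ring bond gives way first? To follow the bonds along the path, note that by bond order is meant the Wiberg bond order in the IAO basis, by charge the IAO charge, at B3LYP-D3(BJ)/def2-SVP. In the calculation, the path runs in one stage. As for the sequence, along the path C4-N1 changes before C2-C8.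

How far has each bond come at the saddle point? The reactant has C2-C8 measuring 1.54 Å at the reactant end of the path and C4-N1 measuring 1.48 Å. The optimised saddle point has 1.85 Å for C2-C8 and 2.37 Å for C4-N1 at the transition state. C4-N1 has covered 88% of the way to its product bond order, and C2-C8 has covered 46% of the way to its product bond order. The two bonds heading for double bonds appear as C2-C4 with a bond order of 1.36 and N1-C8 with a bond order of 1.57.

Which atom takes up the electrons as C4-N1 breaks? The computed charges give N1 with a charge of -0.20 e at the reactant end of the path and N1 with a charge of -0.46 e at the transition state. The other end of that bond is C4 with a charge of 0.16 e at the reactant end of the path and C4 with a charge of 0.23 e at the transition state.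

Where between reactant and product does this point lie? This is a late transition state, and on average the two breaking bonds stand at 67% of their change in bond order at the transition state.

Now the energy. Energies are given in electronic energy at ωB97M-V/def2-TZVP//B3LYP-D3(BJ)/def2-SVP in the gas phase and a barrier is counted from the reactant at its lowest located minimum, unless something else is named. The climb comes out as a barrier of 56.1 kcal/mol in electronic energy above the reactant at its lowest located minimum at ωB97M-V/def2-TZVP//B3LYP-D3(BJ)/def2-SVP in the gas phase. Where does the step end? The calculation closes it with a reaction energy that comes to 21.4 kcal/mol in electronic energy between the separate, relaxed molecules of the two sides at ωB97M-V/def2-TZVP//B3LYP-D3(BJ)/def2-SVP in the gas phase.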